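Let us start with what is drawn on the board. Partner A is `[O-:7][N+:4]#[C:3]Cl`, which bears C3, N4 and O7, and partner B is `[CH2:8]=[CH:6]C(=O)C1CC1`, which bears C6 and C8. In partner A a chlorine sits on C3, which is triply bonded to N4, and N4 carries the formal positive charge next to the negatively charged O7. In partner B the methylene end C8 is doubly bonded to C6, and C6 carries the ketone group, whose other side is a cyclopropyl ring. To reach `O=C(C1CC1)[C@@H:6]1[CH2:8][C:3](Cl)=[N:4][O:7]1`, C3-C8 forms and O7-C6 forms. Two new bonds close a ring of five atoms out of C3, N4, O7, C6 and C8. The enone is taken in its s-cis shape.

What would one say from the drawing alone? The forecaster reasoned that C3 is the orbital-rich terminus of partner A and mistook C8 for the most nucleophilic end of the alkene, though as the β carbon of an enone C8 is the electrophilic end. It expected the strongest overlap to develop at that contact, and it thought the oxygen a poorer partner for the carbon bearing the acyl group. The carbon-carbon bond should therefore be the tighter contact at the saddle point and further along in bond order, with the carbon-oxygen contact expected to stay longer. For the barrier, the forecaster assumed that the chlorine would raise the demand on partner A a little, and it expected the conjugated enone to compensate.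

Now the geometry. The optimised saddle point has 2.26 Å for C3-C8 and 2.50 Å for O7-C6 at the transition state. On the carbon-carbon contact, the forecast of 2.15 Å for C3-C8 is 0.11 Å shorter than the calculated value and counts as a hit. The forecast of 2.45 Å for O7-C6 is 0.05 Å shorter than the calculated value and counts as a hit.

How far has each bond come? For what follows, bond orders are Wiberg bond orders in the IAO basis and charges are IAO charges, at B3LYP-D3(BJ)/def2-SVP. We find C3-C8 with a bond order of 0.25 at the transition state and O7-C6 with a bond order of 0.14. Regarding which bond is further on at that point, the blind forecast that C3-C8 would be further along than O7-C6 at the transition state has the numbers leaning in its favour: they put C3-C8 ahead, though not by enough on every measure for a firm call. Following the whole path, along the path O7-C6 lags behind C3-C8, and the path runs in one stage.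

What does it cost to bring the two molecules to this point? A word on conventions: energies are given in electronic energy at ωB97M-V/def2-TZVP//B3LYP-D3(BJ)/def2-SVP in the gas phase, unless something else is named, and a barrier is counted from the separated molecules. The calculation gives a barrier in electronic energy above the separated molecules at ωB97M-V/def2-TZVP//B3LYP-D3(BJ)/def2-SVP in the gas phase that comes to 5.2 kcal/mol. Where does that climb come from? Here the 10.3 kcal/mol of electronic energy to distort partner A, the 1.8 kcal/mol of electronic energy to distort partner B and the electronic interaction energy of -11.8 kcal/mol between them add up to the barrier of 0.3 kcal/mol in electronic energy above the separated molecules at B3LYP-D3(BJ)/def2-SVP in the gas phase. The step ends with a reaction energy in electronic energy between the separate, relaxed molecules of the two sides at ωB97M-V/def2-TZVP//B3LYP-D3(BJ)/def2-SVP in the gas phase that comes to -60.9 kcal/mol. Turning back to the height of the barrier, the blind forecast of 10.0 kcal/mol for the barrier in electronic energy above the separated molecules at ωB97M-V/def2-TZVP//B3LYP-D3(BJ)/def2-SVP in the gas phase lies 4.8 kcal/mol over the calculated value.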